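`C[O:3][CH:1](C)[NH:5][NH:7]C`

Student: How high is the barrier for this loss of methanol, and what does the number become when the level of theory changes?

Tutor: Begin with the bonds. O3-H7 forms, while C1-O3 breaks and N7-H7 breaks. You can read this off the labelled reaction, `C[O:3][CH:1](C)[NH:5][NH:7]C>>C/[N:7]=[NH+:5]/[CH-:1]C.C[OH:3]`. In the reactant `C[NH:7][NH:5][CH:1](C)[O:3]C`, the carbon C1 carries the methoxy oxygen O3, a methyl group and the nitrogen N5. N5 is bonded to N7, and N7 holds a methyl group and the hydrogen H7. The hydrogen travels from N7 to O3, and the oxygen leaves C1 with it as methanol, `CO`. What stays is `C[CH-:1]/[NH+:5]=[N:7]/C`, drawn with a negative formal charge on C1, a positive formal charge on N5, and a double bond between N5 and N7.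

Now follow the reacting atoms round: C1, O3, H7, N7, N5 and back to C1. At the saddle point these atoms form a ring of five.

The saddle point and the minima on both sides of it were optimised at one level, and every other level is a single point on those geometries. Before any energy appears we need a convention: barriers are counted from the minimum at the reactant end of the path; unless something else is named they are given in electronic energy, in the gas phase, at B3LYP-D3(BJ)/def2-SVP.

Three questions are open. How high is the barrier at the geometry's own level? What do the two other functionals, each with its own basis set, give for the same step? And by how much does each move the number?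

For the barriers, the calculation gives this result: with the saddle point and the minima on both sides kept as optimised at B3LYP-D3(BJ)/def2-SVP, the barrier in electronic energy above the minimum at the reactant end of the path in the gas phase comes to 50.4 kcal/mol at M06-2X/def2-TZVP, 48.5 kcal/mol at ωB97M-V/def2-TZVP and 43.0 kcal/mol at B3LYP-D3(BJ)/def2-SVP.

The reaction energy deserves a paragraph of its own. At the geometry's own level the calculation gives a reaction energy of 16.8 kcal/mol in electronic energy between the minima at the two ends of the path at B3LYP-D3(BJ)/def2-SVP in the gas phase. The next functional gives a reaction energy of 23.3 kcal/mol in electronic energy between the minima at the two ends of the path at M06-2X/def2-TZVP//B3LYP-D3(BJ)/def2-SVP in the gas phase. The remaining one gives a reaction energy of 23.4 kcal/mol in electronic energy between the minima at the two ends of the path at ωB97M-V/def2-TZVP//B3LYP-D3(BJ)/def2-SVP in the gas phase.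

Then come the shifts of the barrier against the geometry's own level, in the same order. By the calculation, going from B3LYP-D3(BJ)/def2-SVP to M06-2X/def2-TZVP//B3LYP-D3(BJ)/def2-SVP, in electronic energy in the gas phase, raises the barrier, counted from the minimum at the reactant end of the path, by 7.5 kcal/mol. Likewise, going from B3LYP-D3(BJ)/def2-SVP to ωB97M-V/def2-TZVP//B3LYP-D3(BJ)/def2-SVP, in electronic energy in the gas phase, raises the barrier, counted from the minimum at the reactant end of the path, by 5.6 kcal/mol.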